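Look at the partners before anything else. `C1C[C:9](=[CH2:8])[C:3]1=[CH2:7]` is the diene: its two methylene ends are C7 and C8, double-bonded to the ring carbons C3 and C9 respectively, and C3 and C9 are bonded to each other inside a four-membered ring. So only hydrogens sit on C7 and C8, and the ring hangs on the two inner carbons. `CC/[CH:4]=[N:5]/C` is the dienophile, an imine: C4 has an ethyl group and one hydrogen, N5 has a methyl group.

Joined up, the reaction as drawn is `C1C[C:9](=[CH2:8])[C:3]1=[CH2:7].CC/[CH:4]=[N:5]/C>>CC[C@H:4]1[CH2:7][C:3]2=[C:9](CC2)[CH2:8][N:5]1C`. Read the labels across the arrow: C7-C4 and C8-N5 form, and a six-membered ring closes through C4, C7, C3, C9, C8 and N5. C3-C9 rises to a double bond. C7-C3 drops to a single bond, C9-C8 drops to a single bond, and C4-N5 drops to a single bond. The four-membered ring stays in place, sharing C3 and C9 with the new ring.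

The fork has nothing to do with connectivity. Both paths make the same bonds and end at the same product as drawn, `CC[C@H:4]1[CH2:7][C:3]2=[C:9](CC2)[CH2:8][N:5]1C`. They go by different names, exo and endo, with the ethyl group on C4 as the reference group. At each transition state the reacting atoms form a ring of six atoms.

So what is open? How far has each new bond come at each transition state, and is the same new bond in front on both paths? How high is each barrier? And what differs between the two transition states besides the name?

A word on terms before the bonds: by bond order is meant the Wiberg bond order in the IAO basis, by charge the IAO charge, at B3LYP-D3(BJ)/def2-SVP.

Start with exo: C7-C4 has made 24% of its change in bond order at the exo transition state, and C8-N5 has made 55% of its change in bond order. Setting the two new bonds side by side, at the exo transition state, C8-N5 is further along than C7-C4. On the path as a whole, the exo transition state is early.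

Now endo: C7-C4 has made 41% of its change in bond order at the endo transition state, and C8-N5 has made 44% of its change in bond order. For this pair of bonds, at the endo transition state, C8-N5 and C7-C4 are about equally far along. Placed on its path, the endo transition state is central.

Now the heights of the two barriers. The level is ωB97M-V/def2-TZVP//B3LYP-D3(BJ)/def2-SVP in the gas phase, the energies are given in electronic energy and a barrier is counted from the separated molecules, unless something else is named. Comparing the two paths, going from the exo path to the endo path raises the barrier in electronic energy above the separated molecules at ωB97M-V/def2-TZVP//B3LYP-D3(BJ)/def2-SVP in the gas phase by 2.5 kcal/mol, from 25.6 kcal/mol to 28.1 kcal/mol. As a verdict, the exo path is favoured over the endo path, of the paths computed. For comparison, the barrier in electronic energy above the separated molecules at B3LYP-D3(BJ)/def2-SVP in the gas phase on the exo path, 19.1 kcal/mol, is lower than that on the endo path, 21.7 kcal/mol.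

And the product side? The reaction energy in electronic energy between the separate, relaxed molecules of the two sides at ωB97M-V/def2-TZVP//B3LYP-D3(BJ)/def2-SVP in the gas phase on the exo path, -29.1 kcal/mol, and that on the endo path, -29.0 kcal/mol, are about the same.

Next the charges at the two transition states, atom by atom. For the two reacting atoms of the imine, the charge on C4 at the endo transition state, 0.03 e, is more positive than that at the exo transition state, -0.01 e, and the charge on N5 at the endo transition state, -0.27 e, is more negative than that at the exo transition state, -0.18 e. For the two methylene ends of the diene, the charge on C7 at the exo transition state, -0.37 e, is more negative than that at the endo transition state, -0.32 e, and the charge on C8 at the exo transition state, -0.17 e, is more positive than that at the endo transition state, -0.20 e.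

Does the barrier in this pair go along with how far C8-N5 has come at the transition state?

In this pair the lower barrier in electronic energy above the separated molecules at ωB97M-V/def2-TZVP//B3LYP-D3(BJ)/def2-SVP in the gas phase goes with the larger share of its change in bond order that C8-N5 has made at the transition state.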